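I start with the two rings as drawn. The methyl member is `Cc1c[cH:5][c:4](C)[nH]1`, and the hydrogen member is `Cc1c[cH:5][cH:4][nH]1`. Both are five-membered rings with one nitrogen, and both carry a methyl group on the ring carbon at the other side of the nitrogen. That group stays where it is in both. The one change sits on C4. In one ring C4 bears a methyl group, in the other a hydrogen.

Now the step itself. I write it out for the methyl member: `Cc1c[cH:5][c:4](C)[nH]1>>C[C+]1C=[C-:5][C@@H:4](C)N1`. H5 leaves C5 and lands on the neighbouring carbon C4. C5-H5 breaks. C4-H5 forms. The three reacting atoms C4, C5 and H5 make a ring of three atoms at the saddle point. In the product as drawn, C5 carries a formal negative charge, C4 has four single bonds, and a formal positive charge sits on the methyl-bearing carbon beside the nitrogen.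

Where is the varied group relative to all this? It stands directly on C4, the atom that receives H5. It is one atom away from C5, the atom that gives H5 up.

My questions are these. How high is the climb, and does the group on C4 move it? How long is the new bond at the saddle point in each ring? Which charges respond to the group?

I need a convention for energies: unless something else is named, an energy here is an electronic energy at ωB97M-V/def2-TZVP on geometries from B3LYP-D3(BJ)/def2-SVP in the gas phase, and a barrier is counted from the minimum at the reactant end of the path. At this level of theory, the barrier of the methyl member and that of the hydrogen member lie 0.7 kcal/mol apart, which counts as about the same. The calculation gives the two values side by side: the barrier for the hydrogen member, 71.7 kcal/mol, and that for the methyl member, 71.0 kcal/mol, are about the same.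

Next I look at each saddle point. I fix my terms: by bond order is meant the Wiberg bond order in the IAO basis, by charge the IAO charge, at B3LYP-D3(BJ)/def2-SVP.

The group stands on C4. C4-H5 is the bond I ask about, then C5-H5. For the methyl member the calculation gives lengths of 1.24 Å for C4-H5 and 1.42 Å for C5-H5 at the transition state of the methyl member, and at the transition state of the methyl member, C5-H5 and C4-H5 are about equally far along. For the hydrogen member it gives lengths of 1.24 Å for C4-H5 and 1.42 Å for C5-H5 at the transition state of the hydrogen member, and at the transition state of the hydrogen member, C5-H5 and C4-H5 are about equally far along. As for the place along the path, the transition state is late in both members.

I set the two saddle points beside each other. At this level, the two members are about the same in the C4-H5 distance, the C5-H5 distance, the charge on H5 and the charge on C5, all at the transition state.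

One reacting atom remains, and it is the atom that carries the varied group. What charge sits on C4? The calculation finds that the charge on C4 at the transition state of the hydrogen member, -0.12 e, is more negative than that at the transition state of the methyl member, 0.04 e.

Now the end of the step. Where does each ring land? At this level, the reaction energy in electronic energy between the minima at the two ends of the path at ωB97M-V/def2-TZVP//B3LYP-D3(BJ)/def2-SVP in the gas phase for the hydrogen member, 60.9 kcal/mol, and that for the methyl member, 61.7 kcal/mol, are about the same.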